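Which bonds have to be made and broken in `[BH3-:1][NH3+:8].COCC[C:4](C)=[O:6]>>[BH2:1][NH2:8].COCC[C@@H:4](C)[OH:6]`? As drawn, from left to right, this step is a transfer of two hydrogens from an amine borane to a carbonyl group. Two bonds form, H8-O6 and H1-C4, and two break, H8-N8 and B1-H1. C4-O6 drops to a single bond.

Where do the two hydrogens come from? The amine borane has B1 joined directly to N8. B1 carries three hydrogens, H1 among them, and a formal negative charge. N8 carries three hydrogens, H8 among them, and a formal positive charge. H1 leaves B1 and H8 leaves N8, one hydrogen from each end of the molecule.

Where do they go? The other molecule is an open-chain ketone. Its carbonyl carbon C4 carries the doubly bonded O6, a methyl group and a two-carbon chain that ends in a methoxy group. H1 goes to the carbon C4 and H8 goes to the oxygen O6. The methyl group, the chain and its methoxy group carry no reacting atom, and no bond in them changes as drawn.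

What is new in the products? The ketone is now a secondary alcohol. C4 bears the former H1, O6, the methyl group and the chain, four different groups, and is drawn with one defined configuration. O6 bears the former H8. On the other side B1 and N8 remain joined, each with two hydrogens, and the drawn structure has no formal charges.

On geometries from B3LYP-D3(BJ)/def2-SVP throughout: electronic energies in the gas phase, with barriers from the complex of the two partners. The two molecules first bind to a complex that lies 14.9 kcal/mol below them at B3LYP-D3(BJ)/def2-SVP; the saddle point lies above that complex and 1.1 kcal/mol below the separated molecules: hence the barriers here count from the complex. Keep basis-set superposition in mind: with a double-zeta basis, partners that sit close use each other's basis functions, so the complex and the saddle point both come out a few kcal/mol too low relative to the separated molecules.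

Between B3LYP-D3(BJ)/def2-SVP and ωB97M-V/def2-TZVP this step's barrier moves by +3.5 kcal/mol: from 13.8 kcal/mol to 17.3 kcal/mol. That move has a median of +3.4 kcal/mol in its class (155 steps computed alike) and runs from +2.4 kcal/mol to +4.3 kcal/mol in eight of ten: this step lies inside that span. Add the class's median to a barrier at B3LYP-D3(BJ)/def2-SVP: in eight of ten or more of these steps the sum lay within 1.0 kcal/mol of the barrier at ωB97M-V/def2-TZVP; on a next step of the class allow for as much. On this step itself 13.8 kcal/mol with the median added gives 17.2 kcal/mol, 0.1 kcal/mol from the 17.3 kcal/mol at ωB97M-V/def2-TZVP: within that allowance; without the median added the miss is 3.5 kcal/mol; this step is itself among the 155 steps counted.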